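Let us put the two molecules on the board and read what sits where. The one partner is `N[C:4](O)=[O:3]`: C4 is a carbonyl carbon that carries an amino group and a hydroxyl group, and O3 is its doubly bonded oxygen. The other partner is `O=[C:5]=[N:1]O`: C5 stands in the middle of a cumulated unit, doubly bonded to an outer oxygen on one side and to N1 on the other side, and N1 carries a hydroxyl group.

The product is `N[C:4]1(O)[O:3][C:5](=O)[N:1]1O`. We count a ring of four atoms in it: C4, O3, C5 and N1. Two bonds are new. C4-N1 forms, and O3-C5 forms. In the drawing, C4-O3 drops to a single bond, and N1-C5 drops to a single bond as well. The outer oxygen on C5 stays doubly bonded and ends up as the carbonyl group of the ring. C4 keeps its amino and hydroxyl groups, so in the product it has four single bonds, three of them to oxygen or nitrogen atoms of the old partners and one to N1. The reacting atoms at the transition state also make up a ring of four.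

That leaves us with questions that the drawing cannot settle. How high is the barrier? Where on the path does the transition state lie? Do the bond changes come in one stage or in several? And where do the two new bonds stand near either end of the path?

We need two conventions to walk the path. On the energies: unless something else is named, an energy here is an electronic energy at B3LYP-D3(BJ)/def2-SVP in the gas phase, and a barrier is counted from the complex of the two partners. On the bonds: the bond orders are of Wiberg's kind, in the IAO basis.

We start at the reactant end and look at the two gaps that have to close, the one between C4 and N1 and the one between O3 and C5. The calculation gives this for the molecule there: at 1% of the stretch of the path in which the bonds change the electronic energy at B3LYP-D3(BJ)/def2-SVP in the gas phase is 13.6 kcal/mol above the complex of the two partners, with C4-N1 at 2.53 Å (bond order 0.02), O3-C5 at 2.18 Å (0.11).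

Now to the top of the profile. As for its place, the transition state lies at 49% of the stretch of the path in which the bonds change. Judged by how far the bond changes have come, the transition state is central. For its height the calculation gives a barrier of 25.8 kcal/mol in electronic energy above the complex of the two partners at B3LYP-D3(BJ)/def2-SVP in the gas phase. On the same geometries it also gives a barrier of 25.7 kcal/mol in electronic energy above the complex of the two partners at ωB97M-V/def2-TZVP//B3LYP-D3(BJ)/def2-SVP in the gas phase.

Next comes the question of stages. According to the calculation, along the path the bonds change in one stage. For each new bond we can ask where its own midpoint lies. For the carbon-nitrogen contact, C4-N1 reaches half of its change at 58% of the stretch of the path in which the bonds change. For the oxygen-carbon contact, O3-C5 reaches half of its change at 37% of that stretch.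

What remains is the product end. There we look at the same two distances again, now as ring bonds, and at the energy that goes with them. The calculation finds that at 99% of the stretch of the path in which the bonds change the electronic energy at B3LYP-D3(BJ)/def2-SVP in the gas phase is 13.5 kcal/mol above the complex of the two partners, with C4-N1 at 1.55 Å (bond order 0.81), O3-C5 at 1.39 Å (0.96).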